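Here is what the forecaster saw on the board: `O=S(=O)(c1ccccc1)[C:5]([CH:1]=[CH2:6])=[CH2:2].FC[CH:4]=[O:7]>>O=S(=O)(c1ccccc1)[C:5]1=[CH:1][CH2:6][C@@H:4](CF)[O:7][CH2:2]1`. The forecaster reasoned that a new ring would close between the two ends of the chain and the carbonyl group. The step drawn here, read from left to right, is a hetero-Diels-Alder reaction of a diene with a heterodienophile. To fix our names, partner A is `[CH2:6]=[CH:1][C:5](=[CH2:2])S(=O)(=O)c1ccccc1`, which bears C1, C2, C5 and C6, and partner B is `[O:7]=[CH:4]CF`, which bears C4 and O7.

Let us read the drawing slowly, as we would at any whiteboard. C5 carries the phenylsulfonyl group and stands between C1 and C2. C1 is bonded to C6, and C2 and C6 are the two methylene ends of the chain. In partner B, C4 is the carbonyl carbon, double-bonded to O7, and it carries the fluoromethyl group. Two bonds form, C6-C4 and C2-O7. C1-C5 rises to a double bond, while C6-C1, C5-C2 and C4-O7 each drop to a single bond. The product ring has six atoms: C5, C1, C6, C4, O7 and C2.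

We can now follow the argument from the structures alone. The forecaster reasoned that the phenylsulfonyl group would make C2 a good acceptor for the oxygen lone pair. It reasoned that C6 would attack C4. The forecaster argued that the fluoromethyl group would make C4 still more electrophilic. It reasoned that C6-C4 should run ahead of C2-O7 because C4 would be the softer site and the carbon-carbon bond would be the longer one in the product. The forecaster expected C2-O7 to lag at the transition state. It judged that both partners carried withdrawing groups with no strong match between them. The forecaster concluded that the climb would be demanding for an aldehyde with no catalyst. It pictured partial bonds and distortion in both partners at the saddle point. The forecaster expected a central transition state, neither near the start nor near the end of the path.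

Now we turn to the calculation. Unless something else is named, an energy here is an electronic energy at ωB97M-V/def2-TZVP on geometries from B3LYP-D3(BJ)/def2-SVP in the gas phase and a barrier is counted from the separated molecules. Between the two sides of the drawing the calculation places a reaction energy that comes to -33.7 kcal/mol in electronic energy between the separate, relaxed molecules of the two sides at ωB97M-V/def2-TZVP//B3LYP-D3(BJ)/def2-SVP in the gas phase. How high is the pass on the way there? An opening figure is an 11.4 kcal/mol barrier in electronic energy above the separated molecules at B3LYP-D3(BJ)/def2-SVP in the gas phase. The figure we want on the board is a 17.2 kcal/mol barrier in electronic energy above the separated molecules at ωB97M-V/def2-TZVP//B3LYP-D3(BJ)/def2-SVP in the gas phase. The blind forecast of 27.0 kcal/mol for the barrier in electronic energy above the separated molecules at ωB97M-V/def2-TZVP//B3LYP-D3(BJ)/def2-SVP in the gas phase turned out 9.8 kcal/mol too high.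

What does it cost to bring the partners into shape? The electronic distortion energy of partner A at B3LYP-D3(BJ)/def2-SVP in the gas phase, 23.9 kcal/mol, is larger than that of partner B, 12.9 kcal/mol. Against those costs stands an electronic interaction energy of -25.4 kcal/mol between the two distorted partners at the transition state at B3LYP-D3(BJ)/def2-SVP in the gas phase. At the frontier orbitals, the gap from the HOMO of partner A to the LUMO of partner B at B3LYP-D3(BJ)/def2-SVP, 5.9 eV, and the gap from the HOMO of partner B to the LUMO of partner A at B3LYP-D3(BJ)/def2-SVP, 5.7 eV, are about the same.

Next we look at the new bonds themselves. The finished ring has C6-C4 measuring 1.53 Å at the product end of the path, and the saddle point has C6-C4 measuring 2.08 Å at the transition state. The forecast of 2.05 Å for C6-C4 turned out 0.03 Å too short, which counts as a hit. At the oxygen end, the optimised structures give C2-O7 measuring 1.41 Å at the product end of the path and C2-O7 measuring 1.99 Å at the transition state. The forecast of 2.30 Å for C2-O7 turned out 0.31 Å too long.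

We also want the electrons and the bond orders on the board. The bond orders are of Wiberg's kind, in the IAO basis and the charges are IAO charges, at B3LYP-D3(BJ)/def2-SVP. Charge crosses between the molecules: partner A has given up 0.18 e of charge at the transition state, and partner B has taken up 0.18 e of charge at the transition state. The two new bonds show a bond order of 0.44 for C6-C4 at the transition state and a bond order of 0.38 for C2-O7. Along the chain we read a bond order of 1.37 for C1-C5 and a bond order of 1.44 for C6-C1. The remaining pair shows a bond order of 1.44 for C5-C2 and a bond order of 1.44 for C4-O7.

How far have the new bonds come? C6-C4 has covered 44% of the way to its product bond order, and C2-O7 has covered 38% of the way to its product bond order. On average the two forming bonds stand at 41% of their change in bond order. The path has a single stage, and along the path C6-C4 and C2-O7 change together. The blind forecast that the transition state would be central holds: this is a central transition state.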